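`COc1ccc([C@:1]2(C)[CH:8]=[CH:6][CH2:9][S:5]2(=O)=O)cc1`

Let us put the two rings on the board and look at the single change: one group on C1. In `COc1ccc([C@:1]2(C)[CH:8]=[CH:6][CH2:9][S:5]2(=O)=O)cc1` that carbon carries a 4-methoxyphenyl group, and in `CC(C)C[C@@:1]1(C)[CH:8]=[CH:6][CH2:9][S:5]1(=O)=O` it carries an isobutyl group. Everything else is shared: the methyl group on C1, the double bond between C8 and C6, the methylene carbon C9, and the sulfur S5 with its two oxygens, closing a five-membered ring.

Now the step itself. C1-S5 breaks and C9-S5 breaks, and sulfur dioxide leaves. C1-C8 and C6-C9 rise to double bonds, C8-C6 drops to a single bond, and a diene remains. The varied group sits right on C1, an atom that loses a bond.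

What does that one group do to the barrier? What happens at C1-S5, the bond on the substituted carbon? And what happens at C9-S5, on the other side of the sulfur?

A word on our numbers: energies are given in electronic energy at ωB97M-V/def2-TZVP//B3LYP-D3(BJ)/def2-SVP in the gas phase, unless something else is named, and a barrier is counted from the reactant at its lowest located minimum. Setting the two members side by side, from the isobutyl member to the 4-methoxyphenyl member the barrier in electronic energy above the reactant at its lowest located minimum at ωB97M-V/def2-TZVP//B3LYP-D3(BJ)/def2-SVP in the gas phase goes down by 4.2 kcal/mol, from 36.0 kcal/mol to 31.8 kcal/mol.

Next we look at the two transition states, and for these the charges are IAO charges and the bond orders are of Wiberg's kind, in the IAO basis, at B3LYP-D3(BJ)/def2-SVP. We start at the carbon that carries the group, with C1-S5 and the charges on the atoms around it. The two members are about the same in the share of its change in bond order that C1-S5 has made, the charge on C1, the charge on C9 and the charge on S5, all at the transition state.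

That leaves C9-S5. How far has it come in each structure? C9-S5 stands at 45% of its change in bond order at the transition state of the isobutyl member, and C9-S5 stands at 50% of its change in bond order at the transition state of the 4-methoxyphenyl member.

Which of the two carbon-sulfur bonds has come further in the isobutyl structure? At the transition state of the isobutyl member, C9-S5 is less advanced than C1-S5.

Where on the path does each saddle point stand? The transition state is central in both members.

And where does the step end, with the diene and sulfur dioxide apart? The reaction energy in electronic energy between the separate, relaxed molecules of the two sides at ωB97M-V/def2-TZVP//B3LYP-D3(BJ)/def2-SVP in the gas phase for the 4-methoxyphenyl member, 14.8 kcal/mol, is lower than that for the isobutyl member, 15.9 kcal/mol.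

Finally, we write a second pair of barriers beside the first: the barrier in electronic energy above the reactant at its lowest located minimum at B3LYP-D3(BJ)/def2-SVP in the gas phase for the 4-methoxyphenyl member, 17.2 kcal/mol, is lower than that for the isobutyl member, 22.5 kcal/mol.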